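Every bond stays put across this step, and the drawing before the turn and the drawing after it show one and the same connectivity. Only the angle about a single bond between rings changes.

First comes molecule A, `n1cnc(c2c[c:2]([c:4](-[c:8]3[c:5](cc(F)c[cH:1]3)[F:6])[cH:7]c12)[Cl:3])N1CCN(CC1)C(c1ccc([N+]([O-])=O)o1)=O`, a quinazoline whose pyrimidine half carries a piperazine, and that piperazine ends in an amide to a nitrofuran. Then comes molecule B, `c1cc(cc[c:16]1-[c:13]1n(CCS(=O)(=O)C)c([cH:17][c:14]1-[c:19]1[cH:15]cc(c[c:11]1[Cl:12])Cl)C(=O)N1CCC(C(=O)N)(N2CCCCC2)CC1)Cl`, a pyrrole with a methylsulfonylethyl chain on nitrogen and, on the carbon beside that nitrogen, an amide to a piperidine, whose far carbon holds a primary amide and a second piperidine. Behind the coordinates and energies stands a neural network potential named OrbMol v2. My notes follow one bond in each drawing.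

The moving parts look alike at first glance: C8-C4 and C19-C14 each tie a benzene ring to an aromatic partner, and each benzene ring holds a halogen para to that bond. The step, each time, is a biaryl-type turn through the plane. The partners differ, though: C4 sits in the benzo half of the quinazoline, fused to the pyrimidine, while C14 sits in a lone pyrrole.

Read the labels once before going on: C5 and C1 belong to the benzene ring, C2 and C7 to the quinazoline. Of the four atoms beside the axis of molecule A, C2 bears a chlorine, C7 bears a hydrogen, C5 bears a fluorine and C1 bears a hydrogen. Going through the plane brings C5 of molecule A past C7 and C1 past C2. The twist of one ring against the other of molecule A goes from about 60° before the turn to 2° in the transition state and to about 55° after the turn. At the saddle point the torsion angle C5-C8-C4-C2 of molecule A comes to -175°. On the edge where C5 of molecule A faces C7, the closest contact at the transition state is F6···H7 at 1.94 Å. On the edge where C1 of molecule A faces C2, the closest contact at the saddle point is H1···Cl3 at 2.23 Å. At the saddle point C8-C4 of molecule A comes to 1.50 Å; it is 1.48 Å before the turn and 1.48 Å after the turn. At the transition state the angle C1-C8-C4 of molecule A comes to 123°; it is 122° before the turn and 122° after the turn. Now for the energies. The scale is gas-phase electronic energy, from the first minimum. The turn passes through a saddle point 11.5 kcal/mol above the start for molecule A. Each barrier comes from one starting conformer only. The end of molecule A lies at 0.5 kcal/mol against the start, which counts as level.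

Same exercise for the second drawing: C11 and C15 sit on the dichlorophenyl ring, C13 and C17 on the pyrrole, with the ring nitrogen bonded to C13. Of the four atoms beside the axis of molecule B, C13 bears an aryl ring, C17 bears a hydrogen, C11 bears a chlorine and C15 bears a hydrogen. Going through the plane brings C11 of molecule B past C17 and C15 past C13. The twist about C19-C14 of molecule B is about 55° before the turn, 1° at the transition state and about 55° after the turn. Where C11 of molecule B passes C17, Cl12···H17 closes to 2.42 Å at the saddle. The ring on C16 carries a chlorine para to that bond and sits directly beside the moving ring. The group joined through C13-C16 of molecule B turns as well. This turn tops out at a saddle point 6.3 kcal/mol above the start for molecule B. The end minus the start of molecule B comes to 0.5 kcal/mol, and the two count as level. One transition state was computed in each molecule, and others may exist. One line on provenance for these notes. The potential was trained to match ωB97M-V with def2-TZVPD. Now put the pair side by side. The barrier of molecule A is 5.2 kcal/mol higher than that of molecule B. Read that gap alongside the drawings, with the piperazine and nitrofuran in molecule A and the piperidines and sulfone in molecule B. The molecules differ in more than the groups beside the axis.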